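Question: how high is the barrier when `CCOC(=O)[C:1]#[N+:5][O-:3]` adds across the carbon-carbon double bond of `C/[CH:6]=[CH:8]/C=O` to give `CCOC(=O)C1=NO[C@H](C=O)[C@H]1C`, how long are the two new bonds at the saddle point, and where on the path does that saddle point lie?

The forecaster reasoned that the two new bonds should grow in one transition state without any intermediate. It reasoned that the ester group on C1 would make this carbon the electrophilic terminus, while the oxygen terminus would stay the nucleophilic one. The forecaster thought that the aldehyde group would pull density away from C6, and that C8 would be left as the richer carbon of the alkene. To the forecaster this pairing of termini would be a poor match in both orbital and electrostatic terms. The forecaster argued that both molecules carry withdrawing groups, so that neither direction of electron demand would help much. It also expected an extra cost from the methyl group on C6, which would have to turn out of the forming ring. From all this the forecaster concluded that the barrier should lie above that of a plain parent case. On geometry, the forecaster expected the carbon-carbon bond to be the more developed of the two, because it judged the carbon terminus to be the more reactive end. The forecaster pictured a ring only partly built with bonds still long, and it guessed a central transition state.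

Now the structures and then the calculation. As drawn, C1-C6 forms and O3-C8 forms, and the product holds a ring of five atoms made of C1, N5, O3, C8 and C6. The triple bond C1-N5 drops to a double bond, and C6-C8 drops to a single bond. For the names used from here on, partner A is `CCOC(=O)[C:1]#[N+:5][O-:3]`, which bears C1, O3 and N5, and partner B is `C/[CH:6]=[CH:8]/C=O`, which bears C6 and C8.

The geometry of the saddle point comes before any energy. The optimised structure has C1-C6 measuring 2.14 Å at the transition state. For this carbon-carbon contact, the forecast of 2.15 Å for C1-C6 was 0.01 Å too long, which counts as a hit. The second contact is the one from the oxygen terminus to the carbon that bears the aldehyde group, and the same structure shows O3-C8 measuring 2.46 Å. The forecast of 2.35 Å for O3-C8 was 0.11 Å too short, which counts as a hit. For scale, the finished ring has C1-C6 measuring 1.52 Å at the product end of the path and O3-C8 measuring 1.45 Å.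

Lengths alone do not say how much bonding is present, and for that the bond orders are needed; bond orders are Wiberg bond orders in the IAO basis and charges are IAO charges, at B3LYP-D3(BJ)/def2-SVP. At the saddle point the bond order of C1-C6 at the transition state, 0.33, is larger than that of O3-C8, 0.16. Counted against the product, C1-C6 has covered 33% of the way to its product bond order at the transition state, and O3-C8 has covered 18% of the way to its product bond order. The bonds inside the two molecules answer with a C1-N5 bond order of 2.02 and a C6-C8 bond order of 1.55. The course of the whole path is simple: the path has a single stage, and along the path C1-C6 changes before O3-C8. The two bonds can be put into one figure, since on average the two forming bonds stand at 26% of their change in bond order at the transition state. On the position of the saddle point along the path, the blind forecast that the transition state would be central does not hold: the saddle point is early.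

What remains is the energy. As a convention, energies are given in electronic energy with zero-point energy at ωB97M-V/def2-TZVP//B3LYP-D3(BJ)/def2-SVP in the gas phase, unless something else is named, and a barrier is counted from the separated molecules. The cost of reaching the saddle-point geometry can be split between the two molecules, and here the 16.4 kcal/mol of electronic energy to distort partner A, the 5.9 kcal/mol of electronic energy to distort partner B and the electronic interaction energy of -16.7 kcal/mol between them add up to the barrier of 5.6 kcal/mol in electronic energy above the separated molecules at B3LYP-D3(BJ)/def2-SVP in the gas phase. Ring closure ends at a reaction energy in electronic energy with zero-point energy between the separate, relaxed molecules of the two sides at ωB97M-V/def2-TZVP//B3LYP-D3(BJ)/def2-SVP in the gas phase that comes to -44.5 kcal/mol. The answer to the opening question on the climb is a barrier in electronic energy with zero-point energy above the separated molecules at ωB97M-V/def2-TZVP//B3LYP-D3(BJ)/def2-SVP in the gas phase that comes to 12.6 kcal/mol. Set against this value, the blind forecast of 16.5 kcal/mol for the barrier in electronic energy with zero-point energy above the separated molecules at ωB97M-V/def2-TZVP//B3LYP-D3(BJ)/def2-SVP in the gas phase was 3.9 kcal/mol too high.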